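A: Begin with what the forecaster could see. It had the two structures, `FC(F)[C:5]([O:8][CH2:9][CH:3]=[CH2:6])=[CH2:7]` and `FC(F)[C:5](=[O:8])[CH2:7][CH2:6][CH:3]=[CH2:9]`, the list of bonds that change, the level, the medium, and the note that the six reacting atoms close into a boat. It saw no energy, no length and no bond order.

B: Read the change off the drawings for me.

A: C7-C6 forms. O8-C9 breaks. C5-O8 rises to a double bond, and so does C9-C3. C7-C5 drops to a single bond, and so does C3-C6. The difluoromethyl group stands on C5.

B: How did the forecaster get from there to a barrier?

A: The forecaster reasoned from a chair path of an unsubstituted allyl vinyl ether as its reference. It thought the difluoromethyl group would steady negative character growing on O8, which should take something off that reference. The boat was expected to cost extra, since the two allylic fragments would eclipse one another and C5 and C3 would come into repulsive contact. The forecaster concluded that the boat penalty would outweigh the help from the fluorinated group.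

B: And the two partial bonds?

A: The forecaster argued that breaking should run ahead of forming, because the fragment bearing the oxygen could carry charge better. It expected a stretched carbon-oxygen bond beside a carbon-carbon contact that would still be long, and it thought a boat would open the ring further than a chair.

B: Where on the path did it put the saddle point?

A: With one bond part broken and the other still forming, the forecaster judged that the transition state would lie centrally between the two ends.

B: Then the geometry. What is the starting length of the bond that breaks?

A: The optimised reactant has O8-C9 at 1.42 Å at the reactant end of the path. At the saddle point the calculation finds O8-C9 at 1.98 Å at the transition state. The forecast of 1.95 Å for O8-C9 was 0.03 Å too short, which counts as a hit.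

B: And the new bond?

A: There the saddle point shows C7-C6 at 2.40 Å, and the same contact ends as C7-C6 at 1.54 Å at the product end of the path. On that distance, the blind forecast of 2.25 Å for C7-C6 at the transition state was 0.15 Å too short, which counts as a hit.

B: Lengths alone do not tell me how far each bond has come. What do you count it in?

A: A word on definitions: charges are IAO charges and bond orders are Wiberg bond orders in the IAO basis, at B3LYP-D3(BJ)/def2-SVP. In those terms O8-C9 has made 59% of its change in bond order at the transition state, while C7-C6 has made 29% of its change in bond order.

B: What of the four bonds that only change order?

A: The oxygen-bearing fragment has C5-O8 with a bond order of 1.40 and C7-C5 with a bond order of 1.50. The allyl fragment has C9-C3 with a bond order of 1.41 and C3-C6 with a bond order of 1.54.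

B: Is there an average for the two bonds that form and break?

A: Yes: the two forming and breaking bonds have made 44% of their change in bond order on average. As to the place of the saddle point, the blind forecast that the transition state would be central holds: the transition state is central.

B: Does the path pause anywhere?

A: The path runs in one stage.

B: Now the energies. What is the convention?

A: It is this: unless something else is named, an energy here is a free energy (low modes after Grimme, 1 M) at PBE0-D3(BJ)/def2-TZVP on geometries from B3LYP-D3(BJ)/def2-SVP in the gas phase, and a barrier is counted from the minimum at the reactant end of the path. Across the step the computed result is a reaction energy in free energy (low modes after Grimme, 1 M) between the minima at the two ends of the path at PBE0-D3(BJ)/def2-TZVP//B3LYP-D3(BJ)/def2-SVP in the gas phase that comes to -16.8 kcal/mol.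

B: How high is the climb through the boat?

A: The boat saddle point stands at a barrier in free energy (low modes after Grimme, 1 M) above the minimum at the reactant end of the path at PBE0-D3(BJ)/def2-TZVP//B3LYP-D3(BJ)/def2-SVP in the gas phase that comes to 29.4 kcal/mol. The blind forecast of 33.0 kcal/mol for the barrier in free energy (low modes after Grimme, 1 M) above the minimum at the reactant end of the path at PBE0-D3(BJ)/def2-TZVP//B3LYP-D3(BJ)/def2-SVP in the gas phase was 3.6 kcal/mol too high.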